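Of the three chlorines on the substrate below, which one leaves, and how long is its bond to carbon at the transition state? The reaction as drawn is `c1(N)nc2c(n1Cc1cc(Cl)c(Cl)cc1)[c:6](ccc2)[Cl:2].c1[n-:1]ccc1>>c1[c:6](c2c(nc(N)n2Cc2cc(c(cc2)Cl)Cl)cc1)-[n:1]1cccc1.[Cl-:2]`. The drawing shows an attack of an anionic nucleophile at an aromatic carbon that bears a halogen.

Two rings are fused in the substrate, one of six atoms and one of five. The five-membered ring holds two nitrogens with an amino group on the carbon between them, and one of these nitrogens bears a benzyl group with two chlorines of its own. The remaining chlorine, Cl2, stands on C6 of the six-membered ring. Beside C6 lies a fusion carbon, bonded to the nitrogen that carries the benzyl group. The pyrrolide is a five-membered ring with a formal negative charge on N1. In the product N1 is bonded to C6, and Cl2 has left as chloride: C6-N1 forms and C6-Cl2 breaks. The chlorines on the benzyl group stay in place.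

How long are these two bonds at the transition state, how far has each changed there, and which partner gives up charge? Throughout, charges and Wiberg bond orders stem from GFN2-xTB. For scale, the optimised structures have C6-Cl2 of length 1.74 Å at the start of the path and a C6-N1 distance of 1.42 Å at the product end. The saddle point shows 1.95 Å for C6-N1 and 1.83 Å for C6-Cl2 in the transition state. The same structure has a C6-N1 bond order of 0.40 and a C6-Cl2 bond order of 0.84. Between the two partners, the pyrrolide has given up charge at the transition state, and the substrate has taken up charge at the transition state.

How high is this step, and where does it finish? Here, barriers start from the partners' complex, as gas-phase electronic energy, where nothing else is named. The origin of both energies and geometries is a neural network potential named OrbMol v2. The computation finds a barrier of 19.8 kcal/mol. For the step as a whole it has a -45.1 kcal/mol reaction energy, from start to end of the path, the products lying together as one complex. A single starting conformer underlies the barrier. The potential approximates ωB97M-V with def2-TZVPD. The energy of the saddle point was lowered by three tenths of a kcal/mol, to agree with DFT on similar steps.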